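`C/[N:7]=[N+:8](\C)[N-:4]C.C/[CH:2]=[CH:9]\C>>C[N:7]1[N:8](C)[N:4](C)[C@H:9](C)[C@@H:2]1C`

`CC(=O)[N-:4]/[N+:8](C)=[N:7]/C.C/[CH:2]=[CH:9]\C>>CC(=O)[N:4]1[N:8](C)[N:7](C)[C@@H:2](C)[C@H:9]1C`

One class holds both reactions shown: taken from left to right as drawn, either one is a 1,3-dipolar cycloaddition of an azimine to an alkene.

The single change between the two structures is the group on N4: a methyl group in the methyl member, an acetyl group in the acetyl member. In both, the left-hand side holds two separate molecules. One is the azimine, an open chain of three nitrogens in the sequence N7, N8, N4, with a double bond between N7 and N8, a formal positive charge on N8 and a formal negative charge on N4. The other is the alkene, whose double bond joins C2 and C9, each of these carbons bearing a methyl group. The right-hand side of each reaction is one molecule, a five-membered ring running N7, N8, N4, C9, C2 and back to N7, with no formal charges. Two bonds form, N7-C2 and N4-C9. C2-C9 drops to a single bond, and N7-N8 drops to a single bond. No bond breaks. The changed group stands directly on N4 on both sides, so it sits on one of the atoms that take a new bond; on the right-hand side N4 is a ring atom.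

Neither the level nor the medium changes: each number is a reaction energy at B3LYP-D3(BJ)/def2-SVP in the gas phase; for both members the reaction energy is taken between the separate, relaxed molecules of the two sides, right-hand side less left-hand side; the same structures, optimised at B3LYP-D3(BJ)/def2-SVP, are used for both kinds of energy, and the harmonic frequencies come from that level; reaction energies are ranked with their signs, the more negative being the lower, and not ranked at 1.0 kcal/mol or less apart; each free energy is that of ideal gases at 1 atm and 298.15 K; both reactions join two molecules into one; the entropy lost with the free motion of two molecules enters only the free energy, with a plus sign. In electronic energy the reaction energy of the methyl member is -31.0 kcal/mol and that of the acetyl member -48.6 kcal/mol: the acetyl member is lower in reaction energy by 17.6 kcal/mol. In free energy, -13.2 kcal/mol is computed as the reaction energy of the methyl member, -29.2 kcal/mol as that of the acetyl member; the difference comes to 16.0 kcal/mol, and the lower value belongs to the acetyl member. Subtracting the methyl member's reaction energy from the acetyl member's gives the energy of a formal exchange: the acetyl member's reaction forwards, the methyl member's backwards. The shifts from electronic energy to free energy are +17.8 kcal/mol (the methyl member) and +19.4 kcal/mol (the acetyl member); the difference was -17.6 kcal/mol and becomes -16.0 kcal/mol: a change of 1.6 kcal/mol. The count for this class covers 289 pairs built from 214 reactions: a reaction energy shifts by 19.2 kcal/mol in the median, a difference by 0.6 kcal/mol (sizes only); eight in ten differences change by 1.0 kcal/mol at most; ranking is possible in electronic energy for 224 pairs: in free energy the ranking comes out the same in 208, opposite in none, too close to call in 16; this pair is part of that count. In the case of one more pair from this class, carry the difference in electronic energy over unchanged; eight times out of ten the difference in free energy lies within 1.0 kcal/mol of that; the ranking is kept in 208 of 224 ranked pairs; the 0.6 kcal/mol of a difference compares with 19.2 kcal/mol for a reaction energy on its own: at least double; what is measured is the change of the kind of energy, not the error of the harmonic treatment. The rule, applied to this pair, misses by 1.6 kcal/mol, outside the 1.0 kcal/mol allowed; the acetyl member stays the lower member, in electronic energy and in free energy.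

How often such an estimate holds was counted on some computed cases of the class; for further cases it may hold less often.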